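`COC(=O)[C:6]1=[CH:5][C@H:4]2C[C@@H](C3CC3)[C@@H:2]1[O:9][C:7]2=O`

Notes to self on this step, reading the drawing first. C6 carries the ester group and is double bonded to C5. C5 is joined to C4, and C4 carries the lactone carbonyl carbon C7. C7 holds the ring oxygen O9, and O9 sits on C2, which closes back on to C6. The carbon next to C2 carries the cyclopropyl group, and a methylene links that carbon to C4. So C7 and O9 bridge C2 and C4. The carbon ring of the reactant is six-membered.

The step as drawn: `COC(=O)[C:6]1=[CH:5][C@H:4]2C[C@@H](C3CC3)[C@@H:2]1[O:9][C:7]2=O>>COC(=O)[C:6]1=[CH:2][C@H](C2CC2)C[CH:4]=[CH:5]1.O=[C:7]=[O:9]`. The step drawn here, read from left to right, is a retro-Diels-Alder loss of carbon dioxide from the bicyclic adduct of a 2-pyrone and an alkene. Two bonds break, C4-C7 and C2-O9, and C7 leaves with O9 as carbon dioxide. C4-C5, C6-C2 and C7-O9 rise to double bonds, and C5-C6 drops to a single bond.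

From the structures one would expect a single saddle and no intermediate with only one bridge bond broken. The forecaster reasoned that such a species would pass straight on to carbon dioxide. The forecaster reasoned that stretching C2-O9 would let a growing electron deficiency at C2 spread into the alkene at C5 and C6 and into the ester group, which is partly mistaken: it can spread to C5, but not to C6, the middle carbon of the allyl unit, or into the ester there. The forecaster mistakenly held that C4-C7 should find no such help at a saturated ring carbon, though C4 is allylic just as C2 is. The forecaster concluded that C2-O9 would run ahead of C4-C7. The forecaster judged that the transition state would be central, with the diene and the carbon dioxide only partly formed. The forecaster reasoned that conjugation of the new diene with the ester group would help keep the barrier down.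

Now the calculation. The level is B3LYP-D3(BJ)/def2-SVP in the gas phase and the energies are given in electronic energy, unless something else is named; a barrier is counted from the minimum at the reactant end of the path. Bond orders are Wiberg bond orders in the IAO basis.

Take the two bridge bonds, C4-C7 and C2-O9, near the start of the stretch: 2% into the stretch of the path in which the bonds change, the electronic energy at B3LYP-D3(BJ)/def2-SVP in the gas phase stands at 9.7 kcal/mol above the minimum at the reactant end of the path; C4-C7 is 1.54 Å long (bond order 0.91), C2-O9 is 1.61 Å long (0.82).

How many stages does the path have? The blind forecast that the path would run in one stage holds: the path has a single stage.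

Where does the transition state lie? The transition state lies at 52% of the stretch of the path in which the bonds change. The blind forecast that the transition state would be central holds: the two breaking bonds have made 55% of their change in bond order at the transition state, on average: by that measure (under 40% early, over 60% late) it is central; where it lies on the way, in per cent of the stretch, is another measure.

In what order do the two breaking bonds go? The blind forecast that C2-O9 would change before C4-C7 along the path holds: along the path C4-C7 lags behind C2-O9. In detail, C2-O9 reaches half of its change at 39% of the stretch of the path in which the bonds change, and C4-C7 reaches half of its change at 57% of that stretch.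

The climb to the saddle comes out as a barrier of 38.4 kcal/mol in electronic energy above the minimum at the reactant end of the path at ωB97M-V/def2-TZVP//B3LYP-D3(BJ)/def2-SVP in the gas phase. Beside it stands a barrier of 32.0 kcal/mol in electronic energy above the minimum at the reactant end of the path at B3LYP-D3(BJ)/def2-SVP in the gas phase. The blind forecast of 30.0 kcal/mol for the barrier in electronic energy above the minimum at the reactant end of the path at B3LYP-D3(BJ)/def2-SVP in the gas phase lies 2.0 kcal/mol under the calculated value and counts as a hit.

Past the top, the same pair, C4-C7 and C2-O9: 77% into the stretch of the path in which the bonds change, the electronic energy at B3LYP-D3(BJ)/def2-SVP in the gas phase stands at 23.4 kcal/mol above the minimum at the reactant end of the path; C4-C7 is 2.14 Å long (bond order 0.21), C2-O9 is 2.32 Å long (0.08). At 77% of that stretch the path is not yet at its end: the energy there lies 30.9 kcal/mol above the minimum at the product end of the path. The step as a whole has a reaction energy of -7.5 kcal/mol in electronic energy between the minima at the two ends of the path at B3LYP-D3(BJ)/def2-SVP in the gas phase.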